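Question: which bonds change, and between which labelled atoms, in the reaction `C[C:6](Cl)=[C:7]=O.CC(C)[CH:3]=[C:4]=O>>CC(C)[C@H:3]1[C:7](=O)[C@@:6](C)(Cl)[C:4]1=O`?

As drawn, from left to right, this step is a [2+2] cycloaddition of two ketenes to a cyclobutane-1,3-dione.

In `C[C:6](Cl)=[C:7]=O`, C6 carries a methyl group and a chlorine atom and has no hydrogen. C6 is joined by a double bond to C7, and C7 carries nothing beyond its doubly bonded oxygen. In `CC(C)[CH:3]=[C:4]=O`, the same two-carbon unit appears with different groups: C3 carries an isopropyl group and one hydrogen, is joined by a double bond to C4, and C4 carries nothing beyond its doubly bonded oxygen. Each molecule therefore offers one carbon with substituents and one carbonyl carbon. The two molecules hold three and five carbon atoms, and all eight carbons, the chlorine and both oxygens remain in the product.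

Two bonds form, and both run between the molecules. C6-C4 forms, linking the carbon with methyl and chlorine to the carbonyl carbon of the other ketene. C7-C3 forms, linking the carbonyl carbon of the chlorinated ketene to the carbon with the isopropyl group. The pairing is crosswise: in each new bond, a carbon with substituents meets a carbonyl carbon. C6-C7 drops to a single bond, and C3-C4 drops to a single bond. No bond breaks, and both carbon-oxygen double bonds are drawn on both sides of the reaction.

The product `CC(C)[C@H:3]1[C:7](=O)[C@@:6](C)(Cl)[C:4]1=O` has a new four-membered ring made of carbon atoms. Around it run C3, C7, C6 and C4, so the carbonyl carbons C7 and C4 alternate with C3 and C6. C3 bears the isopropyl group and its hydrogen, C6 bears the methyl group and the chlorine, and both are drawn as stereocentres.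

Counted from the separated molecules; in this class two molecules meet at the saddle point; all at B3LYP-D3(BJ)/def2-SVP in the gas phase, the geometries and harmonic frequencies too. Zero-point energy is what a molecule's vibrations keep at absolute zero; a barrier takes in its change from starting point to saddle point. A correction of +0.7 kcal/mol leads from 14.9 kcal/mol in electronic energy to 15.6 kcal/mol with zero-point energy. Over 99 counted reactions of the class: a median of +1.2 kcal/mol, +0.7 kcal/mol to +1.7 kcal/mol for four in five. A margin of 0.5 kcal/mol around the electronic barrier plus 1.2 kcal/mol took in at least four in five of these reactions: keep it for a further reaction. This reaction's own sum, 16.1 kcal/mol, misses the computed 15.6 kcal/mol by 0.5 kcal/mol: inside the margin.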